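Question: follow the cycloaddition `[CH:7]#[N+:4][NH-:9].COC[C:8]#[CH:6]>>COC[c:8]1[cH:7][n:4][nH:9][cH:6]1` along its computed path and say where the transition state lies, what its barrier is, and what the two new bonds look like along the way.

Two bonds have to be made: C7-C8 forms and N9-C6 forms. No bond of the starting molecules breaks outright. The three-atom partner `[CH:7]#[N+:4][NH-:9]` is a chain C7, N4, N9, drawn with a positive formal charge on N4 and a negative one on N9. Its two ends, C7 and N9, are the atoms that become bonded to the alkyne. The alkyne `COC[C:8]#[CH:6]` carries a methoxymethyl group on C8, while C6 is the terminal carbon and bears a hydrogen. In the product `COC[c:8]1[cH:7][n:4][nH:9][cH:6]1` the carbon end C7 is joined to the substituted carbon C8, and the nitrogen end N9, which keeps its hydrogen, is joined to C6. The product is therefore a ring of five atoms, with the methoxymethyl group on the carbon that has no nitrogen neighbour. The reacting atoms also form a ring of five atoms at the transition state.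

What is open can be put as questions. Where on the path does the transition state lie? How high is it? How far has each of the new bonds come there, and does the change run through a resting point on the way?

Two conventions are needed for the answer. For the energies, the level is B3LYP-D3(BJ)/def2-SVP in the gas phase and the energies are given in electronic energy, unless something else is named; a barrier is counted from the complex of the two partners. For the bonds, bond orders are Wiberg bond orders in the IAO basis.

The walk starts at the reactant end, and the things to look at there are the two gaps between the partners, from C7 to C8 and from N9 to C6. In the calculation, 2% into the stretch of the path in which the bonds change, the electronic energy at B3LYP-D3(BJ)/def2-SVP in the gas phase stands at 7.8 kcal/mol above the complex of the two partners; C7-C8 is 2.61 Å long (bond order 0.08), N9-C6 is 2.60 Å long (0.08).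

The next thing to look for is the top of the profile. As to its place, the transition state comes at 22% of the stretch of the path in which the bonds change. By the bond changes, judged by how far the bond changes have come, the transition state is early. How do the two new bonds compare at this point? The computed bond orders say that at the transition state, C7-C8 and N9-C6 are about equally far along. The height of the saddle point comes out as a 10.8 kcal/mol barrier in electronic energy above the complex of the two partners at B3LYP-D3(BJ)/def2-SVP in the gas phase. A single-point energy on the same geometry gives a 12.4 kcal/mol barrier in electronic energy above the complex of the two partners at ωB97M-V/def2-TZVP//B3LYP-D3(BJ)/def2-SVP in the gas phase.

Beyond the top, the question is where each new bond passes the midpoint of its own change. For the carbon-carbon bond, C7-C8 reaches half of its change at 49% of the stretch of the path in which the bonds change. For the nitrogen-carbon bond, N9-C6 reaches half of its change at 53% of that stretch. As to a resting point on the way, along the path the bonds change in one stage.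

It remains to look at the product end, where the ring is closing and the same two distances are again the ones to read. There, 76% into the stretch of the path in which the bonds change, the electronic energy at B3LYP-D3(BJ)/def2-SVP in the gas phase stands at 53.1 kcal/mol below the complex of the two partners; C7-C8 is 1.61 Å long (bond order 1.04), N9-C6 is 1.77 Å long (0.94).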